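The forecaster thought at once of a four-centre process, in which a small ring opens while an alkene is set into it. The drawn structures show what has to change. The reactants are propene, `C[CH:3]=[CH2:8]`, and a four-membered ring that holds two neighbouring carbonyl carbons, `O=[C:9]1NC[C:7]1=O`. The product `C[CH:3]1[C:9](=O)NC[C:7](=O)[CH2:8]1` is a six-membered ring. C3 carries the methyl group and C8 is the methylene end of the alkene. C9 is the carbonyl carbon next to nitrogen, and C7 is the carbonyl carbon next to the ring methylene group. C3-C9 forms, C8-C7 forms, and C9-C7 breaks. The four reacting atoms make up a ring of four at the transition state.

The forecaster reasoned that a four-centre event in one step would be disfavoured on orbital grounds, so that the barrier should stand above that of ordinary alkene cycloadditions. It reasoned further that the opening of the small ring should help, and that a weak link between two carbonyl carbons should help as well. For C3-C9 the forecaster argued that the nitrogen lone pair should make C9 a poorer electrophile than C7, so that this new bond should be the longer of the two forming bonds. For C9-C7 the forecaster expected a substantial stretch, since both carbonyl groups could stabilise developing radical or charge character. It reasoned also that the alkene carbons could come close only once that bond had opened. On the position of the transition state, the forecaster thought that an energy-releasing step should pull the saddle point toward the reactants, but that the disfavoured four-centre character should keep all three bonds at a middling stage of change. Its guess was a central transition state.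

The geometry comes next. The saddle point of the calculation shows C3-C9 at 2.36 Å and C8-C7 at 1.77 Å and C9-C7 at 1.91 Å at the transition state. For the two forming bonds, C3-C9 at the transition state, 2.36 Å, is longer than C8-C7, 1.77 Å. How far each bond has changed needs a definition: by bond order is meant the Wiberg bond order in the IAO basis, by charge the IAO charge, at B3LYP-D3(BJ)/def2-SVP on the data set's geometries. On that scale C3-C9 stands at 17% of its change in bond order at the transition state, C8-C7 stands at 62% of its change in bond order, and C9-C7 stands at 45% of its change in bond order. C3-C9 is thus less far along than the middling stage that the forecaster expected for each of these bonds. Over the set, the three forming and breaking bonds have made 41% of their change in bond order on average. The alkene bond appears in the calculation as C3-C8 with a bond order of 1.25. The charges on the alkene end of the four-membered array come out as C8 with a charge of -0.31 e and C3 with a charge of 0.03 e.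

The energies need their convention: the level is B3LYP-D3/TZVP in the gas phase and the energies are given in electronic energy, unless something else is named; a barrier is counted from the separate reactants, each as the data set optimised it on its own. The energies are the RGD1 data set's own, at B3LYP-D3/TZVP; the set assigned the saddle point to this reaction with a trained classifier and reports no path followed from it at a DFT level; bond orders and charges are ours, at B3LYP-D3(BJ)/def2-SVP on the data set's geometries. For the forward step the calculation gives a barrier of 41.0 kcal/mol in electronic energy at B3LYP-D3/TZVP in the gas phase (above the separate reactants, each as the data set optimised it on its own). Between the two sides it gives a reaction energy of -49.1 kcal/mol in electronic energy at B3LYP-D3/TZVP in the gas phase (between the molecules of the two sides, each as the data set optimised it on its own). For the way back it gives a 90.0 kcal/mol reverse barrier in electronic energy at B3LYP-D3/TZVP in the gas phase (above the product as the data set optimised it on its own).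

The verdicts come guess by guess. On the height of the barrier, the blind forecast of 42.0 kcal/mol for the barrier in electronic energy at B3LYP-D3/TZVP in the gas phase (above the separate reactants, each as the data set optimised it on its own) came out 1.0 kcal/mol too high, which counts as a hit. On the forming bond at the methyl-bearing carbon, the blind forecast of 2.25 Å for C3-C9 at the transition state came out 0.11 Å too short, which counts as a hit. On the bond between the two carbonyl carbons, the forecast of 2.05 Å for C9-C7 came out 0.14 Å too long, which counts as a hit. On the position of the saddle point, the blind forecast that the transition state would be central holds: the saddle point is central.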